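`CCOC(=O)/[C:2]([CH:5]=[CH2:10])=[CH:3]/[CH:8]=[CH:6]\[CH3:11]>>CCOC(=O)[C:2](=[CH:5]/[CH3:10])/[CH:3]=[CH:8]\[CH:6]=[CH2:11]`

`F/[C:2]([CH:5]=[CH2:10])=[CH:3]/[CH:8]=[CH:6]\[CH3:11]>>F[C:2](=[CH:5]/[CH3:10])/[CH:3]=[CH:8]\[CH:6]=[CH2:11]`

Read from left to right, both reactions drawn here are of one class: each is a [1,7]-sigmatropic hydrogen shift.

What stays the same in both reactions is the carbon skeleton and the bonds that change on it. The ethoxycarbonyl member and the fluoro member are each an open chain of seven carbons, running C10, C5, C2, C3, C8, C6, C11, with three double bonds in a row: C10 to C5, C2 to C3 and C8 to C6. C10 is a methylene end and C11 is a methyl end. H11 is one of the methyl hydrogens, and it crosses from one end of the chain to the other. H11-C11 breaks and H11-C10 forms. In the same step, C5-C10, C3-C2 and C6-C8 each drops to a single bond. C11-C6, C8-C3 and C2-C5 each rises to a double bond.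

The one change between the two is the group on C2: the ethoxycarbonyl member carries an ester group there, the fluoro member a fluorine atom. C2 sits two bonds from C10 and four bonds from C11. Each product is again a triene, with a methyl end at C10, a methylene end at C11 and the group still on C2.

The kind of energy and the medium stay the same throughout: electronic energy, in the gas phase; a barrier means, for both members, the height above the reactant at its lowest located minimum; the geometries come from B3LYP-D3(BJ)/def2-SVP for both levels; at 1.0 kcal/mol or less a gap counts as too close to call.

At B3LYP-D3(BJ)/def2-SVP the barrier is 20.7 kcal/mol for the ethoxycarbonyl member and 23.3 kcal/mol for the fluoro member, a gap of 2.6 kcal/mol with the ethoxycarbonyl member as the lower.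

The ethoxycarbonyl member comes to a barrier of 25.8 kcal/mol at ωB97M-V/def2-TZVP, the fluoro member to one of 28.9 kcal/mol; the gap is 3.1 kcal/mol, and the lower barrier is the ethoxycarbonyl member's.

With the change of level the ethoxycarbonyl member's barrier moves by +5.1 kcal/mol and the fluoro member's by +5.6 kcal/mol; taken as the fluoro member's barrier less the ethoxycarbonyl member's, the gap is +2.6 kcal/mol at B3LYP-D3(BJ)/def2-SVP and +3.1 kcal/mol at ωB97M-V/def2-TZVP, a move of 0.5 kcal/mol.

Over 164 counted pairs, made of 66 reactions of this class, 6.2 kcal/mol is the median size of a barrier's move and 0.5 kcal/mol that of a gap's; eight of ten gaps move by 0.8 kcal/mol or less; among the 102 pairs with a called gap at B3LYP-D3(BJ)/def2-SVP the order is the same at ωB97M-V/def2-TZVP for 79, the other way round for none and too close to call for 23; this pair is one of those counted.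

Where a further pair of the class comes in, the gap at ωB97M-V/def2-TZVP is estimated as the gap at B3LYP-D3(BJ)/def2-SVP, plus or minus 0.8 kcal/mol in eight cases of ten; the barriers themselves move at least twice as far: 6.2 kcal/mol in the median against 0.5 kcal/mol; these numbers are on the change of level alone, not on how true either level is.

Worked on this pair: a move of 0.5 kcal/mol, within the 0.8 kcal/mol that eight of ten keep; and the order stands: the lower barrier is the ethoxycarbonyl member's at B3LYP-D3(BJ)/def2-SVP and at ωB97M-V/def2-TZVP.

How often such an estimate holds was counted on some computed cases of the class; for further cases it may hold less often.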